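`CCC[C:8](=[CH2:9])/[CH:10]=[CH:2]\[CH:1]=[CH:5]/[CH3:11]`

Question: what is the barrier of this hydrogen shift, and how does its number depend on the level of theory? Read from the drawing, C11 is a methyl carbon on C5 at one end of the conjugated chain, and C9 is a methylene end on C8, which also bears a propyl group. The reaction is `CCC[C:8](=[CH2:9])/[CH:10]=[CH:2]\[CH:1]=[CH:5]/[CH3:11]>>CCC/[C:8]([CH3:9])=[CH:10]/[CH:2]=[CH:1]\[CH:5]=[CH2:11]`. The step drawn here, read from left to right, is a [1,7]-sigmatropic hydrogen shift. The drawing shows H11 moving from C11 to C9: the H11-C11 bond breaks and the H11-C9 bond forms. Along the chain, C11-C5, C1-C2 and C10-C8 each rise to a double bond, while C5-C1, C2-C10 and C8-C9 each drop to a single bond.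

The forecaster pictured the hydrogen crossing the chain in a helical and twisted arrangement. The forecaster thought the geometry of the internal double bonds would bring C11 and C9 close enough with little distortion. The forecaster argued that unbroken conjugation would keep the transition state delocalized. It reasoned that the long chain would allow the proper twisted overlap, and that this would keep the barrier down. For the reaction energy, the forecaster counted the substitution of the double bonds. It reasoned that the trisubstituted double bond at C8 and C10 would roughly offset the loss to a terminal double bond at C5 and C11, and that conjugation would remain on both sides. It expected the step to run downhill.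

Any answer needs a convention for its energies. Unless something else is named, an energy here is an electronic energy at ωB97M-V/def2-TZVP on geometries from B3LYP-D3(BJ)/def2-SVP in the gas phase, and a barrier is counted from the reactant at its lowest located minimum. For this step the calculation gives a barrier in electronic energy above the reactant at its lowest located minimum at ωB97M-V/def2-TZVP//B3LYP-D3(BJ)/def2-SVP in the gas phase that comes to 25.4 kcal/mol. The blind forecast of 22.0 kcal/mol for the barrier in electronic energy above the reactant at its lowest located minimum at ωB97M-V/def2-TZVP//B3LYP-D3(BJ)/def2-SVP in the gas phase was 3.4 kcal/mol too low.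

The same saddle point can be viewed through several levels of theory. On the geometries optimised at B3LYP-D3(BJ)/def2-SVP, the saddle point's and those of the minima on both sides, the barrier in electronic energy above the reactant at its lowest located minimum in the gas phase comes to 19.6 kcal/mol at B3LYP-D3(BJ)/def2-SVP, 21.6 kcal/mol at B3LYP-D3(BJ)/def2-TZVP, 17.8 kcal/mol at PBE0-D3(BJ)/def2-SVP, 23.1 kcal/mol at ωB97X-D/6-311+G(d,p) and 25.4 kcal/mol at ωB97M-V/def2-TZVP. Each of the other levels can also be set beside the level of the geometries, one at a time. Set against B3LYP-D3(BJ)/def2-SVP, B3LYP-D3(BJ)/def2-TZVP//B3LYP-D3(BJ)/def2-SVP raises the barrier, counted from the reactant at its lowest located minimum, by 2.0 kcal/mol, both in electronic energy in the gas phase. Next, set against B3LYP-D3(BJ)/def2-SVP, PBE0-D3(BJ)/def2-SVP//B3LYP-D3(BJ)/def2-SVP lowers the barrier, counted from the reactant at its lowest located minimum, by 1.8 kcal/mol, both in electronic energy in the gas phase. Finally, set against B3LYP-D3(BJ)/def2-SVP, ωB97X-D/6-311+G(d,p)//B3LYP-D3(BJ)/def2-SVP raises the barrier, counted from the reactant at its lowest located minimum, by 3.5 kcal/mol, both in electronic energy in the gas phase.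

Where the step leads is the remaining question. The path ends on a reaction energy of 0.4 kcal/mol in electronic energy between the minima at the two ends of the path at ωB97M-V/def2-TZVP//B3LYP-D3(BJ)/def2-SVP in the gas phase. The same ends carry a reaction energy of -0.1 kcal/mol in electronic energy between the minima at the two ends of the path at B3LYP-D3(BJ)/def2-SVP in the gas phase. The step also has a reaction energy of -3.8 kcal/mol in electronic energy between the separate, relaxed molecules of the two sides at ωB97M-V/def2-TZVP//B3LYP-D3(BJ)/def2-SVP in the gas phase. The blind forecast of -2.0 kcal/mol for the reaction energy in electronic energy between the separate, relaxed molecules of the two sides at ωB97M-V/def2-TZVP//B3LYP-D3(BJ)/def2-SVP in the gas phase was 1.8 kcal/mol too high, which counts as a hit.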